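`FC(F)(F)[C:9]([CH:5]=[CH2:6])=[O:1].C1[CH:8]=[CH:3]1`

Two bonds have to be made, C6-C8 and O1-C3, in `FC(F)(F)[C:9]([CH:5]=[CH2:6])=[O:1].C1[CH:8]=[CH:3]1>>FC(F)(F)[C:9]1=[CH:5][CH2:6][C@@H:8]2C[C@@H:3]2[O:1]1`. The step drawn here, read from left to right, is a hetero-Diels-Alder reaction of a heterodiene with an alkene. Nothing on the drawing breaks outright, and the other four changes are changes of bond order along the drawn skeletons.

The heterodiene is `[CH2:6]=[CH:5][C:9](=[O:1])C(F)(F)F`, trifluoromethyl vinyl ketone. Its four-atom chain runs O1, C9, C5, C6. O1 is the carbonyl oxygen, double-bonded to C9. C9 carries the trifluoromethyl group and is singly bonded to C5. C5 bears one hydrogen and is double-bonded to C6, a methylene end with two hydrogens.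

The alkene is `[CH:3]1=[CH:8]C1`, cyclopropene. Its double bond joins C8 and C3. Each of these two carbons bears one hydrogen, and both are bonded to one unlabelled methylene carbon, giving a three-membered ring. That methylene carbon takes part in none of the bond changes.

C6-C8 forms between the methylene end of the heterodiene and one alkene carbon. O1-C3 forms between the carbonyl oxygen and the other alkene carbon. C9-O1 drops to a single bond, C6-C5 drops to a single bond, C8-C3 drops to a single bond, and C5-C9 rises to a double bond.

The product `FC(F)(F)[C:9]1=[CH:5][CH2:6][C@@H:8]2C[C@@H:3]2[O:1]1` has a new six-membered ring of O1, C9, C5, C6, C8 and C3, and this ring shares the bond between C8 and C3 with the three-membered ring. O1 is now a ring oxygen between C9 and C3, C9 is an alkene carbon that still bears the trifluoromethyl group, C6 is a ring methylene, and C8 and C3 are stereocentres with one hydrogen each.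

Both barriers are electronic energies in the gas phase, counted from the separated molecules, on geometries from B3LYP-D3(BJ)/def2-SVP. The transition state computed for this step is the exo one. The barrier of this step: 12.4 kcal/mol at B3LYP/def2-SVP; 6.1 kcal/mol at B3LYP-D3(BJ)/def2-SVP; the move, -6.3 kcal/mol. For that change the class's median is -7.4 kcal/mol over 153 steps computed alike; eight of ten lie between -8.5 kcal/mol and -6.5 kcal/mol; this step lies over the upper end of that span. A next step of this class computed alike: its barrier at B3LYP/def2-SVP plus the class's median, give or take 1.1 kcal/mol, is what to expect at B3LYP-D3(BJ)/def2-SVP: it held in eight of ten or more of these steps. Held against this step: the sum, 5.0 kcal/mol, lies 1.1 kcal/mol from the barrier at B3LYP-D3(BJ)/def2-SVP, 6.1 kcal/mol: inside the allowance.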